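`Fc1ccc(CC[S@@H+:7][SiH2-:1])cc1>>Fc1ccc(CC[S:7][SiH3:1])cc1`

`COc1cccc(CC[S@@H+:7][SiH2-:1])c1>>COc1cccc(CC[S:7][SiH3:1])c1`

The two reactions drawn here belong to one class: read from left to right, each is a shift of a hydrogen from sulfur to silicon in the Lewis adduct of a silylene with a single thiol molecule, the second half of the insertion into the S-H bond, computed in the gas phase.

The single change between the two structures lies on the aromatic ring: the 4-fluorophenyl member carries a fluorine para to the side chain, and the 3-methoxyphenyl member carries a methoxy group meta to it. Everything else in the drawings is the same. From the ring, a chain of two methylene groups runs to S7, the sulfur of the thiol. In each reactant S7 carries a formal positive charge and is bonded to that chain, to H7 and to Si1. Si1 carries a formal negative charge and two hydrogens of its own. The reacting atoms are these three. In both reactions the Si1-H7 bond forms and the S7-H7 bond breaks. S7 and Si1 are joined by a single line on both sides of the arrow. The changed group stands further off: it is on a ring carbon, and neither that carbon nor its neighbours gain or lose a bond. Each product is a neutral molecule in which S7 links the chain to a silicon bearing three hydrogens.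

Electronic energy and the gas phase apply to every barrier here; both levels use one set of geometries, optimised at B3LYP-D3(BJ)/def2-SVP; gaps of 1.0 kcal/mol or less are left uncalled; for either member a barrier is the height above the reactant at its lowest located minimum.

The barriers at B3LYP-D3(BJ)/def2-SVP are 17.5 kcal/mol for the 4-fluorophenyl member and 16.1 kcal/mol for the 3-methoxyphenyl member: the two lie 1.4 kcal/mol apart, and the 3-methoxyphenyl member has the lower barrier.

At B3LYP-D3(BJ)/def2-TZVP the barrier is 18.9 kcal/mol for the 4-fluorophenyl member and 17.6 kcal/mol for the 3-methoxyphenyl member; the 3-methoxyphenyl member's is the lower by 1.3 kcal/mol.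

Set against B3LYP-D3(BJ)/def2-SVP, B3LYP-D3(BJ)/def2-TZVP moves the 4-fluorophenyl member's barrier by +1.4 kcal/mol and the 3-methoxyphenyl member's by +1.5 kcal/mol; the gap between the two, counted as the 3-methoxyphenyl member's barrier less the 4-fluorophenyl member's, changes from -1.4 kcal/mol to -1.3 kcal/mol, by 0.1 kcal/mol.

Across 123 counted pairs of 117 reactions in this class, the same change of level moves a barrier by 1.3 kcal/mol in the median and a pair's gap by 0.2 kcal/mol, sizes without sign; eight of ten gaps move by 0.4 kcal/mol or less; taken over the 50 pairs whose gap is called at B3LYP-D3(BJ)/def2-SVP: the same order at B3LYP-D3(BJ)/def2-TZVP in 41, the other order in none, too close to call in 9; this pair is one of those counted.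

As for a further pair of this class, the gap at B3LYP-D3(BJ)/def2-TZVP is usually found within 0.4 kcal/mol of the gap at B3LYP-D3(BJ)/def2-SVP; a barrier by itself moves by 1.3 kcal/mol in the median, at least twice as far as a gap (0.2 kcal/mol); the 0.4 kcal/mol comes from the spread of the gaps' moves and says nothing of the error of either level.

The gap of this pair moves by 0.1 kcal/mol, which lies within the 0.4 kcal/mol that covers eight cases of ten; and the order stands: the lower barrier is the 3-methoxyphenyl member's at B3LYP-D3(BJ)/def2-SVP and at B3LYP-D3(BJ)/def2-TZVP.

How often such an estimate holds was counted on some computed cases of the class; for further cases it may hold less often.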